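Each partner in `COC(=O)[C:2](C#N)=[N+:9]=[N-:1].C[C:8](C#N)=[CH2:6]>>COC(=O)[C@@:2]1(C#N)[N:9]=[N:1][C@@:8](C)(C#N)[CH2:6]1` carries a cyano group on a reacting carbon: C2 of the diazo compound also bears the ester group, and C8 of the alkene also bears a methyl group. C2 has no hydrogen and is doubly bonded to N9, which is in turn bonded to the terminal N1; as drawn, N9 carries the positive formal charge and N1 the negative one. In the alkene, C8 is doubly bonded to C6, a methylene end with two hydrogens and no substituent. The product `COC(=O)[C@:2]1(C#N)[CH2:6][C@:8](C)(C#N)[N:1]=[N:9]1` shows which atoms have to connect. C2-C6 forms, joining the diazo carbon to the methylene end, and N1-C8 forms, joining the terminal nitrogen to the carbon with the methyl and cyano groups. In the same step, C2-N9 drops to a single bond and C6-C8 drops to a single bond. N9-N1 is drawn as a double bond on both sides of the arrow. The two new bonds close a five-membered ring of C2, N9, N1, C8 and C6, in which C6 stands between C2 and C8 and the nitrogen pair links them on the opposite side. C2 and C8 each carry four different substituents in the product, so both are stereocentres. The product is drawn with no formal charge on any atom. It holds every atom of both partners, and the ester, cyano and methyl groups appear in it as they do in the reactants. At the saddle point the reacting atoms form a ring of five atoms, and the ester carbonyl group is s-trans to the reacting C2-N9 bond. How high is this saddle point? No structure was relaxed in a solvent: each number there rests on single points at the gas-phase geometries and is set against the gas phase; energies are electronic, at B3LYP-D3(BJ)/def2-SVP, the barrier counted from the complex of the two partners; 0.5 kcal/mol or less counts as about the same. For this cycloaddition the calculation arrives at a barrier of 25.2 kcal/mol in the gas phase. In acetonitrile the conductor-like model lowers the barrier by 1.2 kcal/mol and SMD lowers it by 1.9 kcal/mol. In toluene the conductor-like model lowers the barrier by 0.6 kcal/mol and SMD lowers it by 0.7 kcal/mol. Of the two solvents in the conductor-like model, acetonitrile gives the lower barrier, by 0.6 kcal/mol. Charges are IAO charges. The labelled atoms are C2, N9 and N1 of the diazo group and C8 and C6 of the alkene; C2-C6 and N1-C8 form at them, and each of C2-N9 and C6-C8 drops to a single bond. Signs aside, the labelled atoms bear 0.21 e less charge at the transition state than at the reactant end of the path. In every 100 steps computed alike whose labelled atoms bear over 0.10 e less charge, signs aside, at the transition state, acetonitrile in the conductor-like model lowers the barrier in 31, raises it in 33 and leaves it about the same in 36: this step belongs to the 31 with the lower barrier; in SMD acetonitrile lowers this step's barrier.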